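Read this step with me: `c1c(S(=O)(=O)N)ccc(c1)Nc1ncc([CH:9]=[O:2])c(n1)O[C@H](C)CC.[OH:10][C:11](=O)[C@H]1[N:7](CCC1)[C:4]1=[CH:8]COCC1>>NS(=O)(=O)c1ccc(Nc2ncc(c(O[C@H](C)CC)n2)[C@H:9]([C@@H:8]2/[C:4](CCOC2)=[N+:7]2/CCC[C@H]2[C:11](=O)[O-:10])[OH:2])cc1`. What sits at the reacting atoms? In the substrate, C9 is the aldehyde carbon, double-bonded to O2, and it stands on a ring with two nitrogens; the neighbouring ring carbon carries the alkoxy group. In the pyranone proline enamine, C8 is the ring carbon bearing one hydrogen, double-bonded to C4, and C4 carries N7, the nitrogen of the proline ring. H10 sits on O10 of the carboxylic acid group at C11.

What must change? Two bonds form, C9-C8 and O2-H10, and H10-O10 breaks. C4-C8 turns into a single bond, N7-C4 turns into a double bond, and C9-O2 falls to a single bond. The product carries a positive charge on N7 and a negative charge on O10.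

The step is an addition of a proline enamine to an aldehyde.

How high is the barrier of this step? Which kind of energy does a number belong to, and where does the count begin? For what comes next, the zero is the separated molecules, with gas-phase electronic energy, unless noted. The coordinates and energies rest on the neural network potential OrbMol v2.

On that footing, the saddle point has a barrier that comes to 6.8 kcal/mol above the isolated molecules, in electronic energy. The path began from one initial conformer.

Now swap the bare electronic energy for free energy. The treatment after Grimme gives each vibration an entropy between that of a harmonic oscillator and that of a free rotor, closer to the rotor the softer the vibration, while zero-point energy and enthalpy stay harmonic. The barrier from the separated molecules goes up by 16.0 kcal/mol when free energy (low modes after Grimme, 1 atm and 298 K) replaces electronic energy. The same saddle point then has a barrier that comes to 22.8 kcal/mol above the separated molecules, in free energy.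

Where else can the count begin? The two partners also lie together as one pair, and that pair is a zero of its own. Counting from the two partners' complex instead of the separated molecules adds 15.5 kcal/mol to the electronic barrier. The saddle point then has a barrier that comes to 22.3 kcal/mol above the partners' complex, in electronic energy. Turn back to free energy, and it has a barrier that comes to 22.3 kcal/mol above the two partners' complex, in free energy.

And the product side? The step has a reaction energy that comes to 5.1 kcal/mol between the path's two minima (a count that starts at the reactant complex), in electronic energy. The potential stands in for ωB97M-V with def2-TZVPD. A fit to DFT on like steps lowered the energy of the saddle point by three tenths of a kcal/mol. Zero-point energy is not part of the electronic energies, and a hydrogen moves in this step.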